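Student: How high is the barrier of this step, and what does it tell me about a further step of its class?

Tutor: Start with the groups on the reacting atoms, as drawn in `COc1cccc([N@@+:4](C)([CH2:7][C:9]#[CH:3])[O-:6])c1>>COc1cccc([N:4](C)[O:6][CH:3]=[C:9]=[CH2:7])c1`. Nitrogen N4 carries a formal positive charge and four different groups: a methyl group, an aryl ring with a methoxy group meta to N4, the oxygen O6 with a formal negative charge, and the methylene carbon C7. C7 is bonded to C9, and C9 is joined by a triple bond to the terminal carbon C3, which bears one hydrogen. As drawn, from left to right, this step is a [2,3] shift of propargylamine N-oxides to O-allenyl hydroxylamines.

The new bond C3-O6 forms and C7-N4 breaks. C3-C9 drops to a double bond, and C9-C7 rises to a double bond. In the product `[CH2:7]=[C:9]=[CH:3][O:6][N:4](C)c1cccc(OC)c1`, the formal charges are gone and N4 is a neutral nitrogen bearing three groups. O6 now links N4 to C3, and C3, C9 and C7 form an allene with C7 as its methylene end.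

The two barriers told here count from the reactant at its lowest located minimum; in this class one molecule passes through the saddle point; all at B3LYP-D3(BJ)/def2-SVP, geometries and harmonic frequencies too, as an ideal gas at 298.15 K and 1 atm. Three terms lead from the electronic barrier to the free energy of activation: zero-point energy, thermal enthalpy, and minus the temperature times the entropy, each as a change. A correction of -1.8 kcal/mol leads from this step's barrier of 12.3 kcal/mol in electronic energy to 10.5 kcal/mol in free energy. -0.2 kcal/mol is the entropy term by itself: translation and nearly all rotation of the single molecule carry through to the saddle point unchanged. Over 36 counted steps of the class: a median correction of -1.8 kcal/mol, -2.1 kcal/mol to -0.8 kcal/mol for four in five; this step's correction lies inside that range. The electronic barrier of a further step, lowered by 1.8 kcal/mol, estimates the barrier in free energy; the margin, 1.0 kcal/mol, was enough for at least four in five counted steps. Here: 10.5 kcal/mol with the median correction, 10.5 kcal/mol by the calculation: 0.0 kcal/mol apart, inside the margin. This step's electronic barrier is better taken from ωB97M-V/def2-TZVP, which on the same geometries gives 22.2 kcal/mol.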